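To the forecaster, the first thing to weigh was the absence of any catalyst, metal or base. The reaction in front of it is `Fc1ccccc1[CH2:8][OH:9].C1CC1[N:7]=[CH2:5]>>Fc1ccccc1[CH:8]=[O:9].C1CC1[NH:7][CH3:5]`.

The step drawn here, read from left to right, is an uncatalysed transfer of two hydrogens from an alcohol to an imine.

Partner A is `[OH:9][CH2:8]c1ccccc1F`, which bears C8, H9, H8 and O9, and partner B is `[CH2:5]=[N:7]C1CC1`, which bears C5 and N7. On C8 sit the fluorinated benzene ring, O9 and H8, and O9 carries H9. The fluorine stands on the ring carbon next to the one that bears C8. N7 carries a cyclopropyl ring and is joined to C5 by a double bond. What must change can be read off the drawing: H8-C8 and O9-H9 break, H8-C5 and H9-N7 form, C8-O9 rises to a double bond and C5-N7 drops to a single bond.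

What would carry the two hydrogens across? The forecaster reasoned that the cyclic arrangement itself would have to move both of them. It pictured one motion that would take H9 to N7 as a proton and H8 to C5 as a hydride.

How high should that climb be? The forecaster argued that the aryl ring on C8 would spread the positive charge left behind by the departing hydride. The oxygen lone pairs should help in the same way. The ortho fluorine should oppose that help slightly. The cyclopropyl group should make N7 a slightly better proton acceptor. The forecaster concluded that the barrier would lie somewhat below that of the parent alcohol and imine.

Where on the path should the transition state lie? The loss of alcohol and imine should be roughly balanced by the gain of carbonyl and amine. The forecaster inferred a transition state near the middle of the path and called it central. It expected the proton transfer to run somewhat ahead of the hydride transfer, and it pictured H9-N7 as partly formed and H8-C8 as stretched but unbroken.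

Now the calculation, beginning with the shape of the path. The path runs in one stage, and its saddle point carries a single imaginary frequency of 1250i cm-1. Which motions fill that mode? O9-H9 makes up 32% of the stretching of the four forming and breaking bonds in the imaginary mode, while H8-C5 makes up 25% of the stretching of the four forming and breaking bonds in the imaginary mode. H8-C8 makes up 22% of the stretching of the four forming and breaking bonds in the imaginary mode, while H9-N7 makes up 21% of the stretching of the four forming and breaking bonds in the imaginary mode.

Next comes the matter of energy. What follows is enthalpy at ωB97M-V/def2-TZVP on geometries from B3LYP-D3(BJ)/def2-SVP in the gas phase, with each barrier counted from the complex of the two partners, wherever nothing else is named.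

What does it cost to bend the two molecules into place? The 56.5 kcal/mol of electronic energy to distort partner A, the 7.9 kcal/mol of electronic energy to distort partner B and the electronic interaction energy of -47.4 kcal/mol between them add up to the barrier of 17.0 kcal/mol in electronic energy above the separated molecules at B3LYP-D3(BJ)/def2-SVP in the gas phase.

And what do the frontier orbitals of the two molecules offer? The gap from the HOMO of partner A to the LUMO of partner B at B3LYP-D3(BJ)/def2-SVP, 6.5 eV, and the gap from the HOMO of partner B to the LUMO of partner A at B3LYP-D3(BJ)/def2-SVP, 6.4 eV, are about the same.

That leaves the height of the step itself. Here the calculation arrives at a barrier that comes to 32.6 kcal/mol above the complex of the two partners, in enthalpy at ωB97M-V/def2-TZVP//B3LYP-D3(BJ)/def2-SVP in the gas phase. The blind forecast of 33.0 kcal/mol for the barrier in enthalpy above the complex of the two partners at ωB97M-V/def2-TZVP//B3LYP-D3(BJ)/def2-SVP in the gas phase came out 0.4 kcal/mol too high, which counts as a hit. The whole step comes with a reaction energy that comes to -4.5 kcal/mol between the minima at the two ends of the path, in enthalpy at ωB97M-V/def2-TZVP//B3LYP-D3(BJ)/def2-SVP in the gas phase. At this level and between these minima, the step runs further downhill than the rough balance that the forecaster expected.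

The geometry is the next question, and the bond to nitrogen comes up for inspection. The computed path has H9-N7 measuring 1.02 Å at the product end of the path, and it has H9-N7 measuring 1.17 Å at the transition state. The forecast of 1.30 Å for H9-N7 came out 0.13 Å too long.

Turning to the carbon that gives up its hydrogen, the optimised structures have H8-C8 measuring 1.10 Å at the reactant end of the path, and they have H8-C8 measuring 1.29 Å at the transition state. The forecast of 1.35 Å for H8-C8 came out 0.06 Å too long, which counts as a hit.

The remaining two bonds complete the geometry, with H8-C5 measuring 1.49 Å and O9-H9 measuring 1.32 Å.

The last question concerns the look of the transition state, and it needs a scale. The charges are IAO charges and the bond orders are of Wiberg's kind, in the IAO basis, at B3LYP-D3(BJ)/def2-SVP. The bond order of H8-C5 at the transition state, 0.36, is smaller than that of H9-N7, 0.56, and the bond order of O9-H9 at the transition state, 0.33, is smaller than that of H8-C8, 0.56. Beside these stand C8-O9 with a bond order of 1.28 at the transition state and C5-N7 with a bond order of 1.43.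

How far has each of the four bonds come? H9-N7 stands at 57% of its change in bond order, while H8-C5 stands at 38% of its change in bond order. O9-H9 stands at 58% of its change in bond order, while H8-C8 stands at 41% of its change in bond order. On average the four forming and breaking bonds stand at 48% of their change in bond order, with a synchronicity of 0.88 at the transition state. The blind forecast that the transition state would be central holds: this is a central transition state.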